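`[Pd+:4]<-1<-2(<-[CH2:3]=[CH:6]1C(=O)OC)(<-[P:2](C)(CCC[P:1]2(C)C)C)[c:5]1c(c(Cl)ccc1)N1C(N[C@@H](C1=O)CN1CCCC1)=O`

Your organic partner is an aryl ring, held on Pd4 through C5, and beside it sits methyl acrylate, held side-on through C3 and C6. Here is the step: `[Pd+:4]<-1<-2(<-[CH2:3]=[CH:6]1C(=O)OC)(<-[P:2](C)(CCC[P:1]2(C)C)C)[c:5]1c(c(Cl)ccc1)N1C(N[C@@H](C1=O)CN1CCCC1)=O>>[Pd+:4]<-12(<-[P:2](C)(CCC[P:1]1(C)C)C)<-[c:5]1([CH2:3][C@H:6]2C(OC)=O)cccc(c1N1C(N[C@@H](C1=O)CN1CCCC1)=O)Cl`

What happens here is an insertion of an alkene into a bond between cationic palladium and an aryl carbon. What else sits on the metal? In the starting complex Pd4 holds bis(dimethylphosphino)propane. P1 and P2 both hold Pd4, each with two methyl groups, and a carbon chain links them. Both geometries and energies are those of OrbMol v2, a neural network potential. Now look along the aryl ring: the carbon beside C5 carries a hydantoin through its nitrogen, the next carbon carries a chlorine, and the hydantoin bears a pyrrolidine on a methylene arm. The hydantoin carbon bearing that arm is a stereocentre, and at the end C6 is one too. In the alkene, C3 is the terminal methylene and C6 carries the methyl ester. Which atoms move? In the drawing C5-C3 forms while Pd4-C3 breaks, C6-C3 drops from a double to a single bond, Pd4-C6 goes from a dative to a plain single bond and Pd4-C5 loosens.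

Which ligand stands across from which? At the start C5 stands across Pd4 from P2, at the end C6 from P1, and no rearranged form was calculated. Does the alkene have to turn first? At the start the alkene already lies in the plane of the other ligands, and the cost of turning it from an upright form is not counted. Does C5 let go of Pd4 entirely? C5 stays on Pd4 at the end in a looser hold, drawn as an arrow.

Now take the shape at the three points, beginning with the new bond. C5-C3 is 2.64 Å in the first minimum, 2.04 Å at the saddle and 1.52 Å in the second minimum. C6-C3 comes to 1.42 Å in the transition state, against 1.36 Å in the first minimum and 1.52 Å in the second minimum. What happens around the metal? Pd4-C5 is 2.06 Å in the first minimum and 2.14 Å in the transition state. Pd4-C3 goes from 2.40 Å through 2.36 Å in the transition structure to 2.73 Å. At the saddle point Pd4-C6 is 2.14 Å, in the second minimum 2.09 Å. And the phosphorus atoms? Pd4-P2 passes from 2.38 Å in the first minimum to 2.30 Å at the saddle point and to 2.25 Å in the second minimum. Pd4-P1 runs from 2.28 Å in the first minimum to 2.31 Å at the saddle and to 2.37 Å in the second minimum. The angle P2-Pd4-P1 is 89° in the first minimum, 91° in the transition state and 92° in the second minimum.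

What about the energies? OrbMol v2 imitates ωB97M-V/def2-TZVPD, and a small network taught at this level on similar steps corrected its electronic energies. The complex holds a single positive charge, and the counterion was left out. Gas-phase electronic energy is meant, measured from the starting form. You face a 6.4 kcal/mol barrier. The barrier belongs to a single initial conformer. The step ends 19.5 kcal/mol below its start. The other steps of the cycle were left out.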